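`CN(N=O)C(C)(C)C[C:7](C)=[O:3].[IrH+:6]<-1<-2<-3<-4<-5([N:4](S(C)(=O)=O)CC[NH2:5]5)<-[c-]5([c]1(C)[c]4([c]2(C)[c]53C)C)C`

Next to the metal Ir6 sit the nitrogens N4 and N5, the hydrogen H6 and a ring of carbons, and the partner is a ketone whose carbonyl joins C7 to O3: `CN(N=O)C(C)(C)C[C:7](C)=[O:3].[IrH+:6]<-1<-2<-3<-4<-5([N:4](S(C)(=O)=O)CC[NH2:5]5)<-[c-]5([c]1(C)[c]4([c]2(C)[c]53C)C)C>>CN(N=O)C(C)(C)C[C@@H:7](C)[OH:3].[Ir+:6]<-1<-2<-3<-45(<-[c]6([c]1([c]4([c-]3([c]26C)C)C)C)C)[N:4](CC[NH:5]5)S(=O)(=O)C`. The ligands on Ir6 at the start include pentamethylcyclopentadienyl and a mesylated ethylenediamine. The chain between N4 and N5 carries the sulfonyl group on N4 and the hydrogen H5 on N5. C7 carries a methyl group and a methylene, and the methylene leads to a quaternary carbon that holds methyl groups and the nitrosamine nitrogen. In kind, the step is a transfer of two hydrogens, one from iridium and one from nitrogen, to a carbonyl group. As the drawing has it, C7-H6 and O3-H5 form while Ir6-H6 and N5-H5 break. The ketone becomes an alcohol at C7, and N5 ends as an amido nitrogen on Ir6. The origin of coordinates and energies is a neural network potential, OrbMol v2. The whole is neutral, as the charges drawn on the metal and on its ring cancel. At the start and at the end the two drawn molecules make up one complex.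

The forecaster saw the structures, the type of step, the method and a remark on the start, but no number. The forecaster reasoned that the methylated ring made the hydride H6 rich in electrons, while the sulfonylated N4 drew density away and left the proton H5 on N5 more acidic. It placed O3 in contact with H5 already in the starting minimum, with that stabilisation counted inside the barrier. It pictured a concerted but uneven transfer, with H6 reaching C7 first and the charge gathering on O3 pulling H5 across later. At C7 it saw only moderate hindrance from the quaternary carbon beyond the methylene, an unactivated ketone, and little part for the distant nitrosamine beyond possible dispersion contacts. With nothing around the polarised saddle in the gas phase to support it, the forecaster settled on a moderate barrier. It judged the amido product partly supported by donation from nitrogen, weighed the lost iridium to hydrogen and carbonyl bonds against the new carbon to hydrogen and oxygen to hydrogen bonds, and, with the alcohol still hydrogen-bonded to N5, called the step mildly uphill. For the saddle it pictured a well stretched hydride still nearer to iridium in character.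

OrbMol v2 approximates ωB97M-V/def2-TZVPD; a small network taught at that level on like steps corrected its electronic energies. The electronic energies hold no zero-point energy, while a hydrogen moves in this step. Numbers mean gas-phase electronic energy, measured from the starting form. The calculation places a saddle point 21.9 kcal/mol above the start. One conformer and arrangement of the partners was followed, and a lower one may exist. The guess for the barrier, 10.0 kcal/mol, was 11.9 kcal/mol too low. Counted from the start, the final form is 6.3 kcal/mol higher. The guess for end minus start, 4.0 kcal/mol, ended up 2.3 kcal/mol too low. The final form faces a barrier of 15.6 kcal/mol for the way back.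

The atoms then give the picture of the saddle point, beginning with the metal and the carbon. Ir6-H6 is 1.60 Å at the outset and 1.90 Å at the top. At the top C7-H6 is 1.23 Å, at the finish 1.10 Å. The hydride still bridges metal and carbon at the transition state, nearer to carbon, while the proton is on the move. The guess for C7-H6 in the transition structure, 1.55 Å, came out 0.32 Å too long. The guess for Ir6-H6 in the transition structure, 1.71 Å, came out 0.19 Å too short. The nitrogen and oxygen side comes next. N5-H5 passes from 1.02 Å at the outset to 1.17 Å at the top. The angle N5-H5-O3 measures 166° at the top. No length is given for O3-H5 at the transition state, where the method is less sure. At the finish O3-H5 comes to 0.98 Å. The carbonyl and the chelate complete the account. O3-C7 measures 1.33 Å at the top, against 1.22 Å at the outset and 1.42 Å at the finish. At the top Ir6-N5 is 2.09 Å; it is 2.16 Å at the outset and 1.99 Å at the finish. At the outset Ir6-N4 is 2.11 Å, at the top 2.08 Å, at the finish 2.00 Å. Only this step of the cycle was computed.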